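`C[C:7](C)=[N+:9]=[N-:6].CCO[CH:8]=[C:2](C)C>>CCO[C@@H:8]1[N:6]=[N:9][C:7](C)(C)[C:2]1(C)C`

`C[C:7](C)=[N+:9]=[N-:6].C[C:2](C)=[CH:8]CC#N>>C[C:7]1(C)[N:9]=[N:6][C@@H:8](CC#N)[C:2]1(C)C`

Each of the two reactions drawn here, read from left to right, is a 1,3-dipolar cycloaddition of a diazo compound to an alkene.

The one change between the two drawings is the group on C8: an ethoxy group in the ethoxy member, a cyanomethyl group in the cyanomethyl member. In the ethoxy member, the oxygen of that group is bonded straight to C8. In the cyanomethyl member, a methylene carbon is bonded to C8, and that methylene carries the cyano group. C8 is one of the reacting atoms, so the changed group stands on an atom that gains a bond.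

Everything else in the drawings is shared. The diazo partner is the same molecule in both: C7 carries two methyl groups and is doubly bonded to N9, which is doubly bonded to the end nitrogen N6. In the alkene partner, C2 carries two methyl groups and is doubly bonded to C8, which also holds one hydrogen. Two new bonds form, C7-C2 and N6-C8. C7-N9 drops to a single bond, and C2-C8 drops to a single bond. No atom leaves. Each product is a five-membered ring of three carbons and two nitrogens, running C8, N6, N9, C7, C2, with a double bond between N6 and N9. C7 and C2 each keep their two methyl groups, and C8 keeps its hydrogen and its group.

Every barrier below is an electronic energy in the gas phase; at 1.0 kcal/mol or less a gap counts as too close to call; the zero of both barriers is the separated molecules; both levels use one set of geometries, optimised at B3LYP-D3(BJ)/def2-SVP.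

For the ethoxy member the barrier at B3LYP-D3(BJ)/def2-SVP is 14.3 kcal/mol, for the cyanomethyl member it is 10.6 kcal/mol; the cyanomethyl member's is the lower by 3.7 kcal/mol.

The ethoxy member's barrier stands at 18.6 kcal/mol and the cyanomethyl member's at 14.6 kcal/mol at ωB97M-V/def2-TZVP; between the two lies a gap of 4.0 kcal/mol, the cyanomethyl member being the lower.

Going from B3LYP-D3(BJ)/def2-SVP to ωB97M-V/def2-TZVP, the barrier of the ethoxy member moves by +4.3 kcal/mol, that of the cyanomethyl member by +4.0 kcal/mol; the gap, the cyanomethyl member's barrier less the ethoxy member's, goes from -3.7 kcal/mol to -4.0 kcal/mol: a move of 0.3 kcal/mol.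

Taking the counted pairs of the class together, 144 pairs of 164 reactions, the same change of level moves a barrier by 3.6 kcal/mol in the median and a pair's gap by 0.4 kcal/mol, sizes without sign; eight of ten gaps move by 0.7 kcal/mol or less; of the 120 pairs whose gap is called at B3LYP-D3(BJ)/def2-SVP, the order at ωB97M-V/def2-TZVP is the same in 115, the reverse in none and too close to call in 5; this pair is one of those counted.

Should a further pair of this class come up, what the gap is at B3LYP-D3(BJ)/def2-SVP serves as the estimate at ωB97M-V/def2-TZVP, and eight of ten stay within 0.7 kcal/mol of that; the barriers themselves move at least twice as far: 3.6 kcal/mol in the median against 0.4 kcal/mol; how true either level is lies outside these numbers.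

This pair's gap moves by 0.3 kcal/mol, within the allowance of 0.7 kcal/mol; the pair's order holds: the cyanomethyl member has the lower barrier at B3LYP-D3(BJ)/def2-SVP and at ωB97M-V/def2-TZVP.

How often such an estimate holds was counted on some computed cases of the class; for further cases it may hold less often.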